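Exam question: for the step drawn here, how high is the barrier, and how far does that number differ from one level of theory to the next on the same optimised structures?

The step is `CC(=O)[N-:7][N+:6](C)=[CH2:8].C/[CH:1]=[CH:9]\C=O>>CC(=O)[N:7]1[N:6](C)[CH2:8][C@H:1](C)[C@@H:9]1C=O`. On the left, N7 bears the acetyl group and a formal negative charge. Its neighbour N6 bears a methyl group and a formal positive charge, and N6 is doubly bonded to the methylene end C8. In the second molecule, the double bond C1-C9 has a methyl group on C1 and a formyl group on C9.

As drawn, from left to right, this step is a 1,3-dipolar cycloaddition of an azomethine imine to an alkene.

Reading the two sides against each other, two bonds form, C8-C1 and N7-C9, and the product contains a five-membered ring of N7, N6, C8, C1 and C9. C8-N6 drops to a single bond, and C1-C9 drops to a single bond. The acetyl group stays on N7, and the formyl group stays on C9. The transition state taken here is endo, with formyl as the reference group, and s-cis.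

This saddle point and the minima on both sides were optimised at B3LYP-D3(BJ)/def2-SVP, and each other level is a single point on those structures. What does each of these other levels do to the barrier, and what value does each one give? Unless the sentence names something else, read every energy as electronic energy at B3LYP-D3(BJ)/def2-SVP in the gas phase and every barrier as measured from the separated molecules.

Take the shifts level by level. With B3LYP-D3(BJ)/def2-SVP as the reference, B3LYP-D3(BJ)/6-31G(d)//B3LYP-D3(BJ)/def2-SVP moves the barrier, counted from the separated molecules, by no more than 0.2 kcal/mol, in electronic energy in the gas phase: the two values count as about the same. Next, with B3LYP-D3(BJ)/def2-SVP as the reference, B3LYP-D3(BJ)/def2-TZVP//B3LYP-D3(BJ)/def2-SVP gives a barrier, counted from the separated molecules, that is 4.5 kcal/mol higher, in electronic energy in the gas phase. Finally, with B3LYP-D3(BJ)/def2-SVP as the reference, M06-2X/6-31G(d)//B3LYP-D3(BJ)/def2-SVP gives a barrier, counted from the separated molecules, that is 2.9 kcal/mol higher, in electronic energy in the gas phase.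

What, then, are the barriers themselves? The reference value is a 2.6 kcal/mol barrier in electronic energy above the separated molecules at B3LYP-D3(BJ)/def2-SVP in the gas phase. Then the same structures carry a 2.4 kcal/mol barrier in electronic energy above the separated molecules at B3LYP-D3(BJ)/6-31G(d)//B3LYP-D3(BJ)/def2-SVP in the gas phase. The next single point yields a 7.1 kcal/mol barrier in electronic energy above the separated molecules at B3LYP-D3(BJ)/def2-TZVP//B3LYP-D3(BJ)/def2-SVP in the gas phase. The final single point brings a 5.5 kcal/mol barrier in electronic energy above the separated molecules at M06-2X/6-31G(d)//B3LYP-D3(BJ)/def2-SVP in the gas phase.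

What energy lies between the two sides of the reaction, level by level? The reference level has a -42.8 kcal/mol reaction energy in electronic energy between the separate, relaxed molecules of the two sides at B3LYP-D3(BJ)/def2-SVP in the gas phase. Then comes a -42.5 kcal/mol reaction energy in electronic energy between the separate, relaxed molecules of the two sides at B3LYP-D3(BJ)/6-31G(d)//B3LYP-D3(BJ)/def2-SVP in the gas phase. Next stands a -35.2 kcal/mol reaction energy in electronic energy between the separate, relaxed molecules of the two sides at B3LYP-D3(BJ)/def2-TZVP//B3LYP-D3(BJ)/def2-SVP in the gas phase. The final entry is a -50.5 kcal/mol reaction energy in electronic energy between the separate, relaxed molecules of the two sides at M06-2X/6-31G(d)//B3LYP-D3(BJ)/def2-SVP in the gas phase. Outside that comparison, ωB97M-V/def2-TZVP, which benchmarks usually find more accurate, gives this step a barrier of 9.6 kcal/mol and a reaction energy of -46.8 kcal/mol on the same geometries.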